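Look at what sits on the reacting carbons in `CC(=O)O/[CH:6]=[CH:8]/[CH:2]=[CH2:9].O=C[C:1](F)=[CH2:5]>>CC(=O)O[C@@H:6]1[CH:8]=[CH:2][CH2:9][CH2:5][C@@:1]1(F)C=O`. The partner `[CH2:5]=[C:1](F)C=O` carries a fluorine and a formyl group on C1, while C5 is a bare methylene end. The diene `[CH2:9]=[CH:2]/[CH:8]=[CH:6]/OC(C)=O` has a methylene end at C9 and an acetoxy group on C6 at its other end. Swap that acetoxy group for a cyclopropyl ring and the diene becomes `[CH2:9]=[CH:2]/[CH:8]=[CH:6]/C1CC1`, with the partner and every other atom left as they were. The swap happens right on a reacting atom: C6 gains a bond to C1 as C6-C1 forms, and C9-C5 forms at the other end to close a six-membered ring.

The forecaster reasoned that the acetoxy oxygen had its lone pair shared with the ester carbonyl, and it expected muted donation into the diene. The forecaster thought the cyclopropyl ring would push electron density into the diene through its ring bonds, and it expected a narrower frontier gap to the partner. It expected the cyclopropyl group to get in the way at the forming C6-C1 bond. That penalty should eat into part of the electronic advantage. The forecaster concluded that the cyclopropyl diene would have the lower barrier, and it guessed a size for the gap.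

Unless something else is named, an energy here is an electronic energy at ωB97M-V/def2-TZVP on geometries from B3LYP-D3(BJ)/def2-SVP in the gas phase and a barrier is counted from the separated molecules. Each member's transition state is the exo one; the endo paths are not compared here. The blind forecast that the cyclopropyl member would have the lower barrier holds: the barrier in electronic energy above the separated molecules at ωB97M-V/def2-TZVP//B3LYP-D3(BJ)/def2-SVP in the gas phase for the acetoxy member, 18.7 kcal/mol, is higher than that for the cyclopropyl member, 16.8 kcal/mol. On the size of that gap, the blind forecast of 1.5 kcal/mol for the gap by which the cyclopropyl member would lie below the other, both barriers taken in electronic energy above the separated molecules at ωB97M-V/def2-TZVP//B3LYP-D3(BJ)/def2-SVP in the gas phase, came out 0.4 kcal/mol too small, which counts as a hit. In the calculation, the barrier in electronic energy above the separated molecules at ωB97M-V/def2-TZVP//B3LYP-D3(BJ)/def2-SVP in the gas phase of the cyclopropyl member lies 1.9 kcal/mol below that of the acetoxy member.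

Now for the transition states themselves. By bond order is meant the Wiberg bond order in the IAO basis, by charge the IAO charge, at B3LYP-D3(BJ)/def2-SVP. The forming bonds are the next thing to ask about: C6-C1 at the carbon with the swapped group, and C9-C5 between the two methylene ends. At the transition state of the acetoxy member, C9-C5 is further along than C6-C1, and at the transition state of the cyclopropyl member, C9-C5 is further along than C6-C1. How evenly do the two bonds change? The synchronicity at the transition state of the acetoxy member, 0.52, is larger than that at the transition state of the cyclopropyl member, 0.46. Back at C6, the carbon that carries the swapped group, the charge on C6 at the transition state of the cyclopropyl member, -0.08 e, is more negative than that at the transition state of the acetoxy member, 0.07 e. Elsewhere in the reacting atoms, the two members are about the same in the mean share of their change in bond order that the two forming bonds have made, the charge on C9, the charge on C5 and the charge on C1, all at the transition state. As for the position along the path, the transition state is early in both members.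

For the finished ring products, the reaction energy in electronic energy between the separate, relaxed molecules of the two sides at ωB97M-V/def2-TZVP//B3LYP-D3(BJ)/def2-SVP in the gas phase for the acetoxy member, -47.1 kcal/mol, and that for the cyclopropyl member, -48.0 kcal/mol, are about the same. One last look at the barriers comes from the method used for the geometries: the barrier in electronic energy above the separated molecules at B3LYP-D3(BJ)/def2-SVP in the gas phase for the acetoxy member, 10.2 kcal/mol, is higher than that for the cyclopropyl member, 7.9 kcal/mol.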